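Faced with the two sides of this step, the forecaster reasoned that a ring must come apart. Here they are, and you should keep them in front of you: `COC(=O)[c:2]1[n:7][n:1][n:6](-c2ccccc2F)[n:9]1>>COC(=O)[C:2]#[N+:9][N-:6]c1ccccc1F.[N:7]#[N:1]`. As drawn, from left to right, this step is a loss of dinitrogen from a 2,5-disubstituted tetrazole to a nitrile imine.

What can you read off the drawing alone? The reactant holds a five-membered ring of one carbon and four nitrogens. C2 carries the ester group, and N6 carries the fluorophenyl group. C2-N7 and N6-N1 break. N7 and N1 leave as dinitrogen, and C2, N9 and N6 stay joined as a chain of three atoms.

Now put yourself in the forecaster's place, with nothing but those structures. How high should the climb be? The forecaster reasoned that the ester group and the fluorophenyl group would each trim the barrier somewhat. It argued that losing the stabilisation of the ring would remain costly, and that the nitrile imine would be a high-energy species. It concluded that the barrier would stay high.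

And the two breaking bonds? Both were expected to stretch well beyond their starting values before dinitrogen could leave. The forecaster judged that C2-N7 would be a little shorter than N6-N1 at the saddle point. What should the transition state look like, then? The forecaster concluded that it should be central, since both bonds would have to stretch so far.

Now you can turn to the calculation, and you begin with the energy. Barriers are counted from the reactant at its lowest located minimum; unless something else is named they are given in electronic energy, in the gas phase, at ωB97M-V/def2-TZVP//B3LYP-D3(BJ)/def2-SVP. How high is the climb? With the saddle point and the minima on both sides kept as optimised at B3LYP-D3(BJ)/def2-SVP, the barrier in electronic energy above the reactant at its lowest located minimum in the gas phase comes to 32.8 kcal/mol at B3LYP-D3(BJ)/def2-SVP, 40.4 kcal/mol at M06-2X/def2-TZVP, 39.8 kcal/mol at PBE0-D3(BJ)/def2-TZVP, 41.8 kcal/mol at ωB97X-D/def2-TZVP and 42.5 kcal/mol at ωB97M-V/def2-TZVP. The blind forecast of 38.0 kcal/mol for the barrier in electronic energy above the reactant at its lowest located minimum at ωB97M-V/def2-TZVP//B3LYP-D3(BJ)/def2-SVP in the gas phase came out 4.5 kcal/mol too low.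

For the step as a whole, the calculation arrives at a reaction energy in electronic energy between the separate, relaxed molecules of the two sides at ωB97M-V/def2-TZVP//B3LYP-D3(BJ)/def2-SVP in the gas phase that comes to 16.9 kcal/mol. What does a continuum medium do to the barrier? Going from the gas phase to the SMD (solvation model based on density) continuum model of toluene at B3LYP-D3(BJ)/def2-SVP, in electronic energy, raises the barrier, counted from the reactant at its lowest located minimum, by 2.8 kcal/mol. Likewise, going from the gas phase to the SMD (solvation model based on density) continuum model of acetonitrile at B3LYP-D3(BJ)/def2-SVP, in electronic energy, raises the barrier, counted from the reactant at its lowest located minimum, by 5.0 kcal/mol.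

Let us move from energies to geometry. Take the carbon-nitrogen bond: the path opens with a C2-N7 distance of 1.36 Å at the reactant end of the path and comes to a C2-N7 distance of 1.78 Å at the transition state. The forecast of 1.92 Å for C2-N7 came out 0.14 Å too long, which counts as a hit.

What about the nitrogen-nitrogen bond? The optimised structures pair an N6-N1 distance of 1.34 Å at the reactant end of the path with an N6-N1 distance of 2.35 Å at the transition state. The forecast of 2.05 Å for N6-N1 came out 0.30 Å too short.

Lengths give you only part of the story, so you also want the electrons. By bond order is meant the Wiberg bond order in the IAO basis, by charge the IAO charge, at B3LYP-D3(BJ)/def2-SVP. Start with the charges, and read each atom at both points. You have 0.15 e on N6 at the reactant end of the path beside -0.17 e on N6 at the transition state. On the departing side, you have -0.17 e on N7 at the reactant end of the path beside 0.01 e on N7 at the transition state.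

What do the bonds look like at the saddle point? The breaking pair shows C2-N7 with a bond order of 0.50 and N6-N1 with a bond order of 0.21. Beside them stand C2-N9 with a bond order of 1.79 and N1-N7 with a bond order of 2.63.

How does the path get there? The path runs in two stages through a single transition state, with no minimum between them. As for the sequence, along the path N6-N1 changes before C2-N7.

How far have the breaking bonds come? C2-N7 has made 62% of its change in bond order at the transition state, and N6-N1 has made 83% of its change in bond order. On average the two breaking bonds stand at 72% of their change in bond order. Where, then, does the saddle point stand on the path? The blind forecast that the transition state would be central does not hold: the saddle point is late.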